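`CC[CH:1]=[C:6]=O.BrC=[C:2]=[O:4]`

C1, C2, C6 and O4 are the labelled atoms between which bonds have to be made and broken: `CC[CH:1]=[C:6]=O.BrC=[C:2]=[O:4]>>CC[C@H:1]1[C:6](=O)[O:4]/[C:2]1=C/Br`. As drawn, from left to right, this step is a [2+2] cycloaddition of two ketenes to a 4-alkylidene beta-lactone (the diketene type). One partner is ethylketene. Its C1 carries the ethyl group and one hydrogen and is double-bonded to C6, the central carbon of that ketene, and C6 carries a carbonyl oxygen that has no label. The other partner is bromoketene. Its central carbon, C2, is double-bonded to O4 on one side and, on the other, to an unlabelled carbon that carries the bromine and one hydrogen. Two new bonds form, C1-C2 and C6-O4, and each joins an atom of one molecule to an atom of the other. C1-C2 links the substituted end of ethylketene to the central carbon of bromoketene. C6-O4 links the central carbon of ethylketene to the oxygen of bromoketene. No bond breaks outright. C1-C6 drops to a single bond, and C2-O4 drops to a single bond. The carbonyl group at C6 and the double bond from C2 to the bromine-bearing carbon stand as double bonds on both sides of the arrow. What is new in the product is a four-membered ring of C1, C6, O4 and C2. C1 is now a stereocentre, O4 bridges C2 and C6 as the ring oxygen, and C6 is the carbonyl carbon of a cyclic ester. C2 bears the exocyclic double bond, drawn with a defined geometry. The geometries come from B3LYP-D3(BJ)/def2-SVP; the barriers, electronic energies in the gas phase, count from the separated molecules. +1.5 kcal/mol: by so much this step's barrier moves from B3LYP-D3(BJ)/def2-SVP, 14.5 kcal/mol, to B3LYP-D3(BJ)/def2-TZVP, 16.0 kcal/mol. In its class, 266 steps computed alike, the same change comes to +2.5 kcal/mol in the median and to between +1.2 kcal/mol and +3.4 kcal/mol in eight of ten: this step lies inside that span. The barrier at B3LYP-D3(BJ)/def2-SVP with the class's median added came within 1.3 kcal/mol of the barrier at B3LYP-D3(BJ)/def2-TZVP in eight of ten or more of these steps: allow for as much on a next step of the class. On this step itself 14.5 kcal/mol with the median added gives 17.0 kcal/mol, 1.0 kcal/mol from the 16.0 kcal/mol at B3LYP-D3(BJ)/def2-TZVP: within that allowance.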